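The ring of atoms in which the bonds change counts six reacting atoms at the saddle point, and the step built on it is drawn as `C=[C:4](C)[CH:6](C[C:9](O)=[O:7])[NH2:5]>>[H]/[N:5]=[CH:6]/C[C:9](O)([OH:7])[C:4](=C)C`. A carbon-carbon bond forms, a hydrogen-oxygen bond forms, a carbon-carbon bond breaks, a hydrogen-nitrogen bond breaks, a carbon-nitrogen single bond becomes a double bond and a carbon-oxygen double bond becomes a single bond: this step and the other members of its class, steps that start from one molecule, taken from a public data set and computed anew, share this pattern of bonds. Membership goes by the changing bonds and by which of them share an atom, not by what else the molecule bears; the largest member has 10 non-hydrogen atoms.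

What is the starting molecule? It is an open-chain carboxylic acid that also bears an amino group. C9 is the acid carbon, with a double bond to O7 and a hydroxyl group. A methylene group links C9 to C6. C6 bears one hydrogen, the amino nitrogen N5 and the alkene carbon C4. C4 carries a methyl group and a double bond to a terminal methylene carbon. H5 is one of the two hydrogens on N5.

Which atoms make up the ring? In order round it they stand as C4, C9, O7, H5, N5 and C6.

How does each bond change? C9-C4 forms and C6-C4 breaks: C4 changes its partner from C6 to C9. O7-H5 forms and N5-H5 breaks: H5 changes its partner from N5 to O7. C6-N5 rises to a double bond, and C9-O7 drops to a single bond.

What is new in the product? It is an open-chain imine in which N5 bears one hydrogen. C9 bears two hydroxyl groups, with C4 as its new carbon neighbour.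

In this class one molecule passes through the saddle point; level, geometries and harmonic frequencies: B3LYP-D3(BJ)/def2-SVP; an ideal gas, 298.15 K, 1 atm; barriers count from the minimum at the reactant end of the path. Three terms lead from the electronic barrier to the free energy of activation: zero-point energy, thermal enthalpy, and minus the temperature times the entropy, each as a change. This step has an electronic barrier of 71.3 kcal/mol; in free energy it stands at 69.3 kcal/mol: a correction of -2.0 kcal/mol. In the 53 steps counted for this class the median correction is -2.5 kcal/mol, four in five from -3.8 kcal/mol to -1.2 kcal/mol; this step's correction lies inside that range. A margin of 1.3 kcal/mol around the electronic barrier less 2.5 kcal/mol took in at least four in five of these steps: keep it for a further step. Here: 71.3 kcal/mol less 2.5 kcal/mol leaves 68.8 kcal/mol, against 69.3 kcal/mol computed: 0.5 kcal/mol apart, inside the margin.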